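`CN1CCC[C@@]2(CCCN(C(=O)c3ccc[c:1]([Br:2])c3)C2)C1.[Cu:3]<-1([N:4]2CCCC2=O)<-[n]2ccccc2-c2[n]1cccc2`

The organic partner is an aryl bromide: Br2 sits on C1 of a benzene ring, and the same ring carries an amide at the meta position. The amide nitrogen belongs to a piperidine ring that shares one carbon with a second piperidine ring, whose nitrogen bears a methyl group. Here is the step as drawn: `CN1CCC[C@@]2(CCCN(C(=O)c3ccc[c:1]([Br:2])c3)C2)C1.[Cu:3]<-1([N:4]2CCCC2=O)<-[n]2ccccc2-c2[n]1cccc2>>[Cu:3]<-1([N:4]2CCCC2=O)([c:1]2cc(C(N3C[C@]4(CCCN(C)C4)CCC3)=O)ccc2)(<-[n]2ccccc2-c2cccc[n]12)[Br:2]`

As drawn, the step is an oxidative addition of an aryl halide to a neutral copper complex. By the drawing, Cu3-C1 and Cu3-Br2 form while C1-Br2 breaks. The neural network potential OrbMol v2 provided the energies and geometries. Now to what sits on the metal. At the start Cu3 carries bipyridine and a deprotonated pyrrolidinone. N4 lies in a five-membered lactam ring, bonded to the carbonyl carbon, and both bipyridine nitrogens are bonded to Cu3. In the drawn end form those atoms stay on Cu3, beside C1 and Br2. At the start the aryl halide lies beside the complex and is not bound to Cu3, so the barrier holds its whole approach. At the start the two drawn molecules make up one complex. The complex was taken as a singlet throughout.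

The forecaster saw the drawing, the kind of step, the method and a note on the starting form, but no number. The forecaster read Cu3 as an electron-rich monovalent copper centre, with the neutral bipyridine accepting some charge and the anionic N4 lifting the filled metal orbitals. That donor was taken to help the metal push charge into the antibonding orbital of C1-Br2, which made this look like one of the kinder cases for copper. Even so, the forecaster held that copper resists the trivalent state, its d electrons being tightly held, and that an aryl bromide has a stronger carbon-halogen bond than an aryl iodide. The meta amide was thought to withdraw a little charge and ease the step slightly, while the remote bicyclic amine was given only a dispersion role. Some stacking between the arene and the bipyridine in the starting form was expected to add to the climb, and the forecaster settled on a substantial barrier. The crowded trivalent product seemed to lie uphill, its new bonds only partly repaying the broken one. The forecaster reasoned that an uphill step pointed to a fairly late saddle point, with Cu3-C1 already almost formed and C1-Br2 well stretched, the three atoms sharing the change.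

Now the calculation. OrbMol v2 approximates ωB97M-V/def2-TZVPD; a small network taught at that level on like steps corrected the electronic energies. The electronic energies hold no zero-point energy. Gas-phase electronic energy is meant, measured from the starting form. The step takes a climb of 30.2 kcal/mol to the saddle point. Just one starting arrangement and conformer of the partners was followed. The guess for the barrier, 29.0 kcal/mol, turned out 1.2 kcal/mol too low. The second minimum sits 23.1 kcal/mol above the first. The guess for the end minus the start, 11.0 kcal/mol, turned out 12.1 kcal/mol too low. Leaving that end form takes 7.1 kcal/mol for the reverse step.

Turn next to the atoms at the metal. In the first minimum C1-Br2 is 1.90 Å, at the saddle point 2.25 Å, in the second minimum 2.95 Å. The guess for C1-Br2 in the transition state, 2.20 Å, ended up 0.05 Å too short. At the transition state Cu3-C1 is 2.06 Å, in the second minimum 1.90 Å. On Cu3-C1 at the saddle point the forecaster gave 2.00 Å, which is 0.06 Å too short. Cu3-Br2 is 2.37 Å in the transition structure and 2.30 Å in the second minimum. The angle C1-Cu3-Br2 is 61° at the transition state and 89° in the second minimum. At the transition state Cu3-N4 is 1.96 Å, in the second minimum 1.89 Å. The angle N4-Cu3-C1 is 94° at the saddle point and 83° in the second minimum. Just this one step of the cycle was calculated. One nitrogen of the chelating ligand is held only loosely by copper once this step has ended.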